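`[Cl:2][C:7][Cl:4].CC(C)(C(F)(F)F)[C:9]#[CH:8]>>CC(C)(C(F)(F)F)[C:9]1=[CH:8][C:7]1([Cl:2])[Cl:4]`

`[Cl:2][C:7][Cl:4].CC(C)(C1CCC1)[C:9]#[CH:8]>>CC(C)(C1CCC1)[C:9]1=[CH:8][C:7]1([Cl:2])[Cl:4]`

One class holds both reactions shown: taken from left to right as drawn, either one is an addition of a singlet carbene to an alkyne (a cyclopropene forms).

Both reactions have the same carbene on the left-hand side: a single carbon, C7, that bears the chlorine atoms Cl2 and Cl4. Its partner in each is a terminal alkyne, whose triple bond joins C8, the carbon with the hydrogen, to C9, and C9 is bonded to a carbon carrying two methyl groups. That carbon carries one group besides, and this group alone separates the two reactions. In the trifluoromethyl member it is a trifluoromethyl group; in the cyclobutyl member it is a cyclobutyl group. The right-hand side of each reaction is one molecule, a cyclopropene with a three-membered ring. The bonds it has that the left-hand side lacks are C7-C8 and C7-C9, both new, and they close that ring on C7. C8-C9, triple on the left, stands as a double bond on the right; no bond drawn on the left-hand side is gone altogether. The changed group is attached at the same carbon on both sides. That carbon is itself unlabelled and bonded to C9, so one carbon lies between the group and C9, an atom whose bonds change.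

Lower means more negative or less positive, and a lower member is named only where the two differ by more than 1.0 kcal/mol; what is compared throughout is the electronic reaction energy at B3LYP-D3(BJ)/def2-SVP; either member's reaction energy is a difference between the separate, relaxed molecules of the two sides: right-hand side less left-hand side; reactants and products keep their gas-phase structures, and the solvent model is applied to these in a single-point calculation. The trifluoromethyl member has a reaction energy of -74.4 kcal/mol in the gas phase, the cyclobutyl member one of -75.7 kcal/mol; the two differ by 1.3 kcal/mol, with the cyclobutyl member the lower. For the reaction energy in a conductor-like polarizable continuum model of toluene the calculation returns -73.8 kcal/mol for the trifluoromethyl member and -75.3 kcal/mol for the cyclobutyl member; the difference comes to 1.5 kcal/mol, and the lower value belongs to the cyclobutyl member. Run the cyclobutyl member's reaction forwards and the trifluoromethyl member's backwards, on paper: the energy of that exchange is the cyclobutyl member's reaction energy less the trifluoromethyl member's. As the medium changes, the trifluoromethyl member's reaction energy shifts by +0.6 kcal/mol, the cyclobutyl member's by +0.4 kcal/mol; the difference reads -1.3 kcal/mol in the gas phase and -1.5 kcal/mol in the conductor-like model of toluene and so changes by 0.2 kcal/mol. For 177 pairs from 135 reactions of the class, this change of medium shifts a reaction energy by 0.3 kcal/mol and the difference within a pair by 0.2 kcal/mol, median sizes; in eight pairs out of ten the difference changes by at most 0.4 kcal/mol; ranking is possible in the gas phase for 79 pairs: in the conductor-like model of toluene the ranking comes out the same in 72, opposite in none, too close to call in 7; this pair is part of that count. If the pair is a new one of this class, estimate the difference in the conductor-like model of toluene by the one in the gas phase; eight times out of ten the two lie within 0.4 kcal/mol; the lower member stays the lower in 72 of 79 pairs that can be ranked; single reaction energies are shifted more, but less than twice as much: 0.3 kcal/mol against 0.2 kcal/mol in the median; the counts compare one setting with the other and give no verdict on the continuum model. This pair: a change of 0.2 kcal/mol in the difference, within the 0.4 kcal/mol that covers eight pairs in ten; and the cyclobutyl member keeps the lower reaction energy from the gas phase to the conductor-like model of toluene.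

How often such an estimate holds was counted on some computed cases of the class; for further cases it may hold less often.

B3LYP-D3(BJ)/def2-SVP puts the gas-phase reaction energies too low: on the same geometries ωB97M-V/def2-TZVP gives -68.4 kcal/mol for the trifluoromethyl member and -68.6 kcal/mol for the cyclobutyl member. By those values the two reaction energies are too close to rank. In toluene, by the same solvent shifts as above, they become -67.8 kcal/mol for the trifluoromethyl member and -68.2 kcal/mol for the cyclobutyl member, so there the two reaction energies are too close to rank.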